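The bonds to be broken in `O=[S:10]1(=O)[CH2:5][CH:6]=[CH:4][CH:8]=[C:1](C2OCCO2)[CH2:3]1>>O=[S:10]=O.C1COC([C:1](/[CH:8]=[CH:4]\[CH:6]=[CH2:5])=[CH2:3])O1` are C5-S10 and C3-S10. The step drawn here, read from left to right, is a cheletropic loss of sulfur dioxide from a 2,7-dihydrothiepine 1,1-dioxide to a hexa-1,3,5-triene whose middle double bond is cis along the chain. The reactant is a seven-membered cyclic sulfone, a ring of six carbon atoms and one sulfur atom. S10 stands in this ring between two methylene carbons, C5 and C3, and its bonds to these two carbons are the two bonds that break. The ring carries its double bonds at C6-C4 and C8-C1. C1 also bears a dioxolane ring, a five-membered cyclic acetal attached through the carbon between its two oxygen atoms. The product side holds two molecules. One is sulfur dioxide, in which S10 is bonded to oxygen alone. The other is an open chain of the six carbon atoms of the former ring, running from C5 through C6, C4, C8 and C1 to C3. No pair of atoms on the product side has a bond that it lacked in the reactant. C5 and C3 are the two ends of the chain, each a terminal methylene carbon. C5-C6 rises to a double bond, as do C4-C8 and C1-C3. C6-C4 drops to a single bond, and so does C8-C1. C1, with its dioxolane ring, is the second carbon of the chain counted from C3. A reaction energy here is the product side's energy less the reactant side's, taken between the separate, relaxed molecules of the two sides; geometries, harmonic frequencies and energies are all computed at B3LYP-D3(BJ)/def2-SVP in the gas phase; in this class one molecule becomes two; free energies are for ideal gases at 298.15 K, each species at 1 atm. This step's reaction energy is 17.9 kcal/mol in electronic energy and -0.2 kcal/mol in free energy: a correction of -18.1 kcal/mol. One molecule ends as two, so vibration has turned into free motion: the entropy term alone comes to -15.5 kcal/mol; zero-point energy and thermal enthalpy make up the other -2.6 kcal/mol of the correction. Across all classes, over 8,144 computed steps in which one molecule becomes two (none larger than 24 non-hydrogen atoms), the correction has a median of -15.1 kcal/mol, and four in five lie between -17.1 kcal/mol and -13.3 kcal/mol; so a step of no known class is estimated by its electronic reaction energy less 15.1 kcal/mol, with 2.0 kcal/mol as the margin. That margin comes from the steps counted, most of which lose a small molecule, and does not hold for every class: many steps that split a molecule take off about 18 kcal/mol. Set apart as this class, 137 counted steps show a median correction of -18.0 kcal/mol, with -18.7 kcal/mol to -17.6 kcal/mol for four in five; this step's own correction lies inside that range. The class's rule gives a further step's reaction energy in free energy as its electronic reaction energy less 18.0 kcal/mol, give or take 0.7 kcal/mol (how far that range reaches from its median); a margin here is on the correction alone, not on the reaction energy's own accuracy. For this step the count of molecules alone leads to 2.8 kcal/mol, the calculation to -0.2 kcal/mol: a gap of 3.0 kcal/mol, outside the count's margin of 2.0 kcal/mol. Worked with the class's median, 17.9 kcal/mol less 18.0 kcal/mol comes to -0.1 kcal/mol, 0.1 kcal/mol from the computed -0.2 kcal/mol, inside the class's margin of 0.7 kcal/mol; here the class's rule comes nearer. With the geometries unchanged, a better level, ωB97M-V/def2-TZVP, gives this step an electronic reaction energy of +25.0 kcal/mol. In free energy that makes +6.9 kcal/mol, which is uphill, not downhill.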